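Question: which bonds does `Fc1cccc([C:8]#[N+:7][O-:1])c1.C[C:5](C)=[CH2:2]>>C[C:5]1(C)[C:8](c2cccc(F)c2)=[N:7][O:1][CH2:2]1` make and break, and how does this step stand in its class?

C8-C5 and O1-C2 have to be made; neither exists on the reactant side. The step drawn here, read from left to right, is a 1,3-dipolar cycloaddition of a nitrile oxide to an alkene.

The nitrile oxide is `Fc1cccc([C:8]#[N+:7][O-:1])c1`, a chain of C8, N7 and O1 with a triple bond between C8 and N7, a formal positive charge on N7 and a formal negative charge on O1. C8 carries a fluorophenyl ring, and the fluorine stands meta to the ring carbon bonded to C8. The alkene is `C[C:5](C)=[CH2:2]`, isobutene, with a double bond between C5 and C2. C5 carries two methyl groups, and C2 is a methylene end with two hydrogens. The product is `C[C:5]1(C)[C:8](c2cccc(F)c2)=[N:7][O:1][CH2:2]1`, a neutral molecule with a five-membered ring of one oxygen, one nitrogen and three carbons, running O1, C2, C5, C8, N7 and back to O1. No atom is lost from either molecule, and no atom leaves its partner. C8-N7 drops to a double bond, and C5-C2 drops to a single bond. The formal charges on N7 and O1 are gone on the product side.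

The energies are electronic, in the gas phase; one set of geometries, optimised at B3LYP-D3(BJ)/def2-SVP, serves both levels; each reaction energy is taken between the separate, relaxed molecules of the two sides. The reaction energy of this step is -42.5 kcal/mol at M06-2X/def2-TZVP, -46.3 kcal/mol at ωB97M-V/def2-TZVP: the reaction energy shifts by -3.8 kcal/mol. Within the class, over 1,539 counted steps, shifts run from -5.1 kcal/mol to -3.3 kcal/mol in eight cases of ten, with a median of -4.3 kcal/mol; this step is among those counted and lies inside that span. With a further step of this class in hand, take 4.3 kcal/mol off the value at M06-2X/def2-TZVP, and the result estimates that step's reaction energy at ωB97M-V/def2-TZVP, usually to within 1.0 kcal/mol, as far as that span reaches from the median; such a margin covers the move from one level to the other and says nothing of the error left at the second. Worked on this step, -42.5 kcal/mol less 4.3 kcal/mol makes -46.8 kcal/mol; the calculation at ωB97M-V/def2-TZVP has -46.3 kcal/mol; the difference, 0.5 kcal/mol, is inside the margin.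

How often such an estimate holds was counted on some computed cases of the class; for further cases it may hold less often.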